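As drawn, `C[C:1](=[O:5])[C:7](c1ccccn1)=[C:2]=[O:8]` carries a methyl group and O5 on the carbonyl carbon C1, and a pyridyl ring on C7, joined through the ring carbon next to the nitrogen. C7 links C1 to the ketene carbon C2, and O8 sits on C2. The partner `[CH:10]#[CH:4]` has one hydrogen on each of C10 and C4. The whole step is drawn as `C[C:1](=[O:5])[C:7](c1ccccn1)=[C:2]=[O:8].[CH:10]#[CH:4]>>C[c:1]1[o:5][cH:10][cH:4][c:2](=[O:8])[c:7]1-c1ccccn1`. As drawn, from left to right, this step is a [4+2] cycloaddition of an alpha-oxoketene with an alkyne to a 4H-pyran-4-one. Two bonds form, O5-C10 and C2-C4. In the drawn product, O5 and C2 stand in one ring with C1, C7, C10 and C4, and O8 remains on C2.

The forecaster reasoned that C2 would be the most electrophilic point of the ketene, with the acyl group and the pyridyl ring pulling electron density away from it. Attack by an alkyne carbon at C2 should be the leading event, and O5 should bond to the other alkyne carbon later. The forecaster reasoned that both new bonds would appear through a single saddle point and that the path would run in one stage. The forecaster judged that partial bonding at C2-C4 would be significant with the ring still open at the oxygen end, and it expected a central transition state. The forecaster thought that acetylene would be a poor partner and that the ketene would be a reactive one; it judged that the barrier would come from weighing the two.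

Energies are given in electronic energy at B3LYP-D3(BJ)/def2-SVP in the gas phase, unless something else is named, and a barrier is counted from the complex of the two partners. The charges are IAO charges and the bond orders are of Wiberg's kind, in the IAO basis.

Where does the transition state lie? The transition state comes at 32% of the stretch of the path in which the bonds change. Of the bonds, O5-C10 and C2-C4 are the ones to look at, and the calculation finds that at 32% of the stretch of the path in which the bonds change the electronic energy at B3LYP-D3(BJ)/def2-SVP in the gas phase is 21.1 kcal/mol above the complex of the two partners, with O5-C10 at 2.19 Å (bond order 0.18), C2-C4 at 2.06 Å (0.34). C2-C4 is further along than O5-C10 at the transition state. On the position of the saddle point, the blind forecast that the transition state would be central does not hold: the two forming bonds have made 24% of their change in bond order at the transition state, on average: by that measure (under 40% early, over 60% late) it is early; where it lies on the way, in per cent of the stretch, is another measure.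

Do O5-C10 and C2-C4 change together or one after the other? The blind forecast that C2-C4 would change before O5-C10 along the path has the numbers leaning in its favour: they put C2-C4 ahead, though not by enough on every measure for a firm call. C2-C4 is half changed at 44% of the stretch of the path in which the bonds change, while O5-C10 is half changed at 58% of that stretch.

How high is the barrier? The calculation gives a barrier of 26.8 kcal/mol in electronic energy above the complex of the two partners at ωB97M-V/def2-TZVP//B3LYP-D3(BJ)/def2-SVP in the gas phase. On the path itself it comes to a barrier of 21.1 kcal/mol in electronic energy above the complex of the two partners at B3LYP-D3(BJ)/def2-SVP in the gas phase. The blind forecast of 27.0 kcal/mol for the barrier in electronic energy above the complex of the two partners at B3LYP-D3(BJ)/def2-SVP in the gas phase came out 5.9 kcal/mol too high. The shape of the profile: the blind forecast that the path would run in one stage holds: the path runs in one stage.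

Tracing O5-C10 and C2-C4 onward, the calculation finds that at 96% of the stretch of the path in which the bonds change the electronic energy at B3LYP-D3(BJ)/def2-SVP in the gas phase is 42.1 kcal/mol below the complex of the two partners, with O5-C10 at 1.46 Å (bond order 1.00), C2-C4 at 1.50 Å (1.02). At 96% of that stretch the path is not yet at its end: the energy there lies 19.9 kcal/mol above the minimum at the product end of the path. The path closes with a reaction energy of -62.0 kcal/mol in electronic energy between the minima at the two ends of the path at B3LYP-D3(BJ)/def2-SVP in the gas phase.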